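How do I read this step from its structures, and what can be said of its barrier?

Take the drawing first, with the groups on and next to the reacting atoms: `C[N+:7](C)([O-:1])[CH2:8]/[CH:6]=[CH:9]/c1ccco1>>C[N:7](C)[O:1][C@@H:9](c1ccco1)[CH:6]=[CH2:8]`.

The step drawn here, read from left to right, is a [2,3]-Meisenheimer rearrangement of an allylic amine oxide.

In the reactant, N7 carries the formal positive charge and has four partners: two methyl groups, O1 with its formal negative charge, and the methylene carbon C8. C8 is bonded to C6, and C6 is joined by a double bond to C9. C9 holds one hydrogen and a furan ring, attached through the ring carbon next to the ring oxygen.

Between these atoms, the drawing demands four changes. C9-O1 forms and C8-N7 breaks. C6-C8 rises to a double bond, and C9-C6 drops to a single bond.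

The product is a neutral molecule in which O1 links N7 to C9. C8 is now a terminal methylene carbon. C9 is a stereocentre, drawn as one configuration, and bears hydrogen, the furan ring, O1 and the vinyl group made of C6 and C8.

Every barrier is taken from the reactant at its lowest located minimum; all barriers rest on electronic energies from B3LYP-D3(BJ)/def2-SVP; the structures are the gas-phase ones throughout, and a solvent model is laid on them in single-point calculations.

This step has a barrier of 14.4 kcal/mol in a conductor-like polarizable continuum model of acetonitrile and one of 13.4 kcal/mol in the SMD (solvation model based on density) continuum model of acetonitrile, and the shift is -1.0 kcal/mol.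

Across the 89 steps counted in this class, this change of model moves the barrier by -1.0 kcal/mol in the median; -1.5 kcal/mol to -0.8 kcal/mol covers eight of ten steps; this step, itself counted, lies within that span.

Where a further step of this class comes in, take 1.0 kcal/mol off its barrier in the conductor-like model of acetonitrile to estimate the one in the SMD model of acetonitrile; the margin on that is 0.5 kcal/mol, the span's greatest distance from the median; no error of a continuum model is in that margin, only the spread of the shift.

Put to this step, the rule gives 14.4 kcal/mol less 1.0 kcal/mol, or 13.4 kcal/mol: to the tenth the barrier computed in the SMD model of acetonitrile; the barrier in the conductor-like model of acetonitrile, left as it is, lies 1.0 kcal/mol from the value computed in the SMD model of acetonitrile. On the same geometries the more reliable ωB97M-V/def2-TZVP puts this step's gas-phase barrier 11.6 kcal/mol higher than B3LYP-D3(BJ)/def2-SVP does.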